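Reacting atoms as drawn in `COc1ccc([Se@:2](=[O:1])[C@H:7](C)[CH3:8])cc1>>COc1ccc([Se:2][OH:1])cc1.C[CH:7]=[CH2:8]`: Se2 carries O1 on a double bond, a phenyl ring with a methoxy group para to selenium, and C7. As drawn, from left to right, this step is a selenoxide syn elimination. C7 is the methine carbon of an isopropyl group: it bears one hydrogen, an unlabelled methyl group and the methyl carbon C8. H8 is one of the three hydrogens on C8. Along the drawn bonds, the path from O1 to H8 runs through Se2, C7 and C8. One bond forms and two break. H8 passes from C8 to O1: H8-O1 forms and H8-C8 breaks. C7-Se2 breaks as well, and C8-C7 rises to a double bond. The selenium-oxygen bond is drawn double on the left and single on the right. Two molecules stand on the right: the selenenic acid `COc1ccc([Se:2][OH:1])cc1`, in which O1 carries the former H8, and propene, `[CH2:8]=[CH:7]C`, whose double bond joins C7 and C8. A barrier is counted from the reactant at its lowest located minimum; the structures are the gas-phase ones throughout, and a solvent model is laid on them in single-point calculations; barriers are told in electronic energy, at B3LYP-D3(BJ)/def2-SVP. For this step the calculation gives a barrier of 18.1 kcal/mol in the gas phase and of 19.3 kcal/mol in a conductor-like polarizable continuum model of toluene, a shift of +1.2 kcal/mol with the change of medium. Looking at all 134 counted steps of this class, the shifts centre on a median of +1.1 kcal/mol, with eight of ten inside +0.4 kcal/mol to +1.5 kcal/mol; this step is one of the counted; it lies within that span. When a further step of the class is taken up, to get the barrier in the conductor-like model of toluene, add 1.1 kcal/mol to the one in the gas phase, the margin being 0.7 kcal/mol, the span's greatest distance from the median; such a margin leaves the continuum model's own error aside; the margin of this class is larger than half of its median shift (0.7 kcal/mol against 1.1 kcal/mol): in eight of ten counted steps the barrier shifts the same way, by +0.4 kcal/mol at one end and +1.5 kcal/mol at the other. This step's barrier by the rule is 18.1 kcal/mol plus 1.1 kcal/mol, which is 19.2 kcal/mol; computed in the conductor-like model of toluene, the barrier is 19.3 kcal/mol; the two lie 0.1 kcal/mol apart, inside the margin; without the 1.1 kcal/mol of the rule the gap is 1.2 kcal/mol. B3LYP-D3(BJ)/def2-SVP puts this step's gas-phase barrier too low: on the same geometries ωB97M-V/def2-TZVP gives 26.4 kcal/mol.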